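`C[CH:7](C)[CH2:2]/[CH:8]=[C:5](/N)[C-:1]=[NH2+:9]`

I start with the bonds. C7-C1 forms. C7-C2 breaks. That is an isopropyl carbon leaving one carbon and landing on another within the same molecule.

I write down the starting structure, `C[CH:7](C)[CH2:2]/[CH:8]=[C:5](/N)[C-:1]=[NH2+:9]`. C7 carries two methyl groups and is bonded to the methylene C2. C2 is bonded to C8, C8 is double-bonded to C5, and C5 carries an amino group and the carbon C1. C1 is drawn with a negative charge and a double bond to N9, which is drawn positive.

Now the product, `C[CH:7](C)/[C:1](=[C:5](/N)[CH:8]=[CH2:2])[NH2:9]`. C7 stands on C1. The formal charges are gone. C1-N9 drops to a single bond. C1-C5 rises to a double bond. C5-C8 drops to a single bond. C8-C2 rises to a double bond, and C2 becomes a terminal methylene end.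

I trace the path of the migrating carbon. C7, C2, C8, C5, C1 and back to C7: at the saddle point these five reacting atoms form a ring. N9 lies outside it, and so does the changing bond C1-N9.

The geometries of the saddle point and of the minima on both sides were optimised at B3LYP-D3(BJ)/def2-SVP. The other levels are single points on those geometries.

My questions are these. How high is the barrier at the geometry's own level? What do the other two levels give for it? How does the reaction energy come out at each?

I fix the convention: what follows is electronic energy at B3LYP-D3(BJ)/def2-SVP in the gas phase wherever nothing else is named, with each barrier counted from the minimum at the reactant end of the path.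

For the climb to the saddle point, with the saddle point and the minima on both sides kept as optimised at B3LYP-D3(BJ)/def2-SVP, the barrier in electronic energy above the minimum at the reactant end of the path in the gas phase comes to 60.0 kcal/mol at B3LYP-D3(BJ)/def2-SVP, 65.4 kcal/mol at M06-2X/def2-TZVP and 66.8 kcal/mol at ωB97M-V/def2-TZVP.

Next, the reaction energies. At the geometry's own level I find a -28.0 kcal/mol reaction energy in electronic energy between the minima at the two ends of the path at B3LYP-D3(BJ)/def2-SVP in the gas phase. The next level returns a -28.3 kcal/mol reaction energy in electronic energy between the minima at the two ends of the path at M06-2X/def2-TZVP//B3LYP-D3(BJ)/def2-SVP in the gas phase. The third yields a -26.4 kcal/mol reaction energy in electronic energy between the minima at the two ends of the path at ωB97M-V/def2-TZVP//B3LYP-D3(BJ)/def2-SVP in the gas phase.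

Now the shifts in the barrier, in that order of levels. Set against B3LYP-D3(BJ)/def2-SVP, M06-2X/def2-TZVP//B3LYP-D3(BJ)/def2-SVP raises the barrier, counted from the minimum at the reactant end of the path, by 5.4 kcal/mol, both in electronic energy in the gas phase. Set against B3LYP-D3(BJ)/def2-SVP, ωB97M-V/def2-TZVP//B3LYP-D3(BJ)/def2-SVP raises the barrier, counted from the minimum at the reactant end of the path, by 6.9 kcal/mol, both in electronic energy in the gas phase.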